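The ring of atoms in which the bonds change has five members at the saddle point of the step `C/[N:8]=[N+:2](/C)[O-:3].C[CH:6]=[CH2:4]>>C[N:8]1[N:2](C)[O:3][CH2:4][C@H:6]1C`. Its atoms can be collected from the two reactants. The first reactant, `C/[N:8]=[N+:2](/C)[O-:3]`, supplies three of them in a row: N8, N2 and O3. N8 carries a methyl group and is double-bonded to N2, and N2 carries the second methyl group and is singly bonded to O3. As drawn, N2 bears a formal positive charge and O3 a formal negative one, and the open ends of this three-atom chain are N8 and O3. The second reactant, `C[CH:6]=[CH2:4]`, supplies the other two atoms: C6, which carries a methyl group and one hydrogen, and C4, the methylene end. The two ends of this alkene differ, so the pairing of ends is a real question. The product `C[N:8]1[N:2](C)[O:3][CH2:4][C@H:6]1C` answers it as drawn: N8 is joined to C6, and O3 is joined to C4.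

Now the bonds can be counted. N8-C6 forms and O3-C4 forms, in the same step, and no bond is drawn as breaking. C6-C4 drops to a single bond, and N8-N2 drops to a single bond. Every atom of both reactants is found in the product, which is a saturated five-membered ring of N8, N2, O3, C4 and C6. This product is drawn with no formal charges. The three methyl groups stay on N8, N2 and C6, and C6 is drawn as a stereocentre. What remains to be asked is how high the climb to this saddle point stands.

Each number in a solvent rests on single points at the gas-phase geometries, in electronic energy at B3LYP-D3(BJ)/def2-SVP, and is set against the gas phase; the barrier is counted from the complex of the two partners; up to 0.5 kcal/mol counts as about the same. For this endo saddle point, the calculation gives a barrier of 29.7 kcal/mol in the gas phase. Acetonitrile raises the barrier by 1.3 kcal/mol in the conductor-like model and raises it by 1.0 kcal/mol in SMD. Toluene raises the barrier by 0.7 kcal/mol in the conductor-like model and raises it by 0.5 kcal/mol in SMD: the second counts as about the same as in the gas phase. Of the two solvents in the conductor-like model, acetonitrile gives the higher barrier, by 0.6 kcal/mol. By charge is meant the IAO charge. The labelled atoms are N8, N2 and O3 of the chain and C6 and C4 of the alkene; at them N8-C6 and O3-C4 form, and N8-N2 and C6-C4 drop to single bonds. Signs aside, the labelled atoms bear 0.38 e less charge at the transition state than at the reactant end of the path. Take 100 steps computed alike whose labelled atoms bear over 0.10 e less charge, signs aside, at the transition state: acetonitrile in the conductor-like model lowers the barrier in 31 of them, leaves it about the same in 36 and raises it in 33; this step is among the 33 with the higher barrier; in SMD acetonitrile raises this step's barrier.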